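`C[C:9]([CH2:2][O:7][CH:1]=[CH2:6])=[CH2:4]>>C[C:9](=[CH2:2])[CH2:4][CH2:6][CH:1]=[O:7]`

`F[C:9]([CH2:2][O:7][CH:1]=[CH2:6])=[CH2:4]>>F[C:9](=[CH2:2])[CH2:4][CH2:6][CH:1]=[O:7]`

The two reactions drawn here belong to one class: read from left to right, each is a Claisen-type [3,3]-sigmatropic rearrangement of an allyl vinyl or allyl aryl ether, sulfide or amine.

One thing separates the two structures: the methyl member carries a methyl group on C9, and the fluoro member carries a fluoro group on that same atom. Everything else is drawn alike. Each reactant is an allyl vinyl ether: O7 joins a vinyl unit, in which C1 is double-bonded to C6, to an allyl unit, in which C2 is bonded to C9 and C9 is double-bonded to C4. In both members, the new carbon-carbon bond C6-C4 forms and O7-C2 breaks. C1-O7 rises to a double bond, and so does C2-C9; C6-C1 drops to a single bond, and so does C9-C4. The changed group sits on C9, which is bonded to both C2 and C4: it stands next to one end of the forming bond and one end of the breaking bond. Each product is an aldehyde with C1 as its carbonyl carbon, joined through C6 and C4 to C9, which keeps its group and carries the double bond to C2.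

Both members' barriers are counted from the reactant at its lowest located minimum; which barrier is the lower is said only for gaps over 1.0 kcal/mol; the geometries come from B3LYP-D3(BJ)/def2-SVP for both levels; the barriers are told in electronic energy, in the gas phase.

At M06-2X/def2-TZVP, the methyl member has a barrier of 34.8 kcal/mol and the fluoro member one of 35.9 kcal/mol: the two lie 1.1 kcal/mol apart, and the methyl member has the lower barrier.

The methyl member's barrier stands at 34.1 kcal/mol and the fluoro member's at 34.8 kcal/mol at ωB97M-V/def2-TZVP: 0.7 kcal/mol apart, and so too close to call.

Set against M06-2X/def2-TZVP, ωB97M-V/def2-TZVP moves the methyl member's barrier by -0.7 kcal/mol and the fluoro member's by -1.1 kcal/mol; the gap, the fluoro member's barrier less the methyl member's, goes from +1.1 kcal/mol to +0.7 kcal/mol: a move of 0.4 kcal/mol.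

For the 1,459 pairs counted in this class, which 1,490 reactions make up, the sizes of the moves have these medians: 1.2 kcal/mol for a barrier, 0.2 kcal/mol for a gap; for eight of ten gaps the move is 0.4 kcal/mol or less; the order that is called at M06-2X/def2-TZVP, in 820 pairs, stands at ωB97M-V/def2-TZVP in 753, is turned round in none and is too close to call in 67; this pair is among those counted.

When a further pair of the class is taken up, the gap at ωB97M-V/def2-TZVP is usually found within 0.4 kcal/mol of the gap at M06-2X/def2-TZVP; against a gap's 0.2 kcal/mol, a barrier's own median move is 1.2 kcal/mol: twice as much or more; these numbers leave aside how near either level comes to the truth.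

For this pair the gap's move is 0.4 kcal/mol: within the 0.4 kcal/mol of eight in ten; and the order that is called at M06-2X/def2-TZVP cannot be called at ωB97M-V/def2-TZVP.

How often such an estimate holds was counted on some computed cases of the class; for further cases it may hold less often.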